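Here is the problem as it is set. We are given `C/[CH:1]=[C:2](/C)N.[H]/N=[C:7](\C)[NH2:5]>>[H]/N=[C:7](\C)[CH:1](C)[C:2](C)(N)[NH2:5]` and asked how high the barrier is and where the saddle point lies between the two sides. Bond orders (Wiberg, IAO basis) and IAO charges are ours, at B3LYP-D3(BJ)/def2-SVP on the geometries of the RGD1 data set. The saddle point and the energies are that set's own: electronic energies at B3LYP-D3/TZVP in the gas phase, each side as the set optimised it, each molecule on its own. The set assigned the saddle point to this reaction with a trained classifier, and it reports no path followed from it at a DFT level.

We read the structures. In the reactants C1 and C2 share a double bond, C2 carries an amino group, and C7 bears the amino nitrogen N5. In the product C7 sits on C1 and N5 sits on C2. So C7-C1 forms, N5-C2 forms, C7-N5 breaks, and C2-C1 drops to a single bond. The reacting atoms form a ring of four atoms at the transition state.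

What would one expect from the drawings alone? The forecaster reasoned that adding a single bond across a double bond through so small a ring should be costly. It thought that the polarity of the partners should help, with C1 as the nucleophilic carbon and C7 as the electrophilic one. The forecaster argued that the gas phase would support charge separation poorly and that the amino group would be a poor leaving group. For the geometry, the forecaster expected C7-C1 to be largely made and only slightly stretched beyond a normal single bond. It pictured the migration of N5 as the decisive motion, so that C7-N5 should be clearly stretched.

How high is the climb? The calculation finds a barrier of 55.9 kcal/mol above the separate reactants. The blind forecast of 58.0 kcal/mol for the barrier was 2.1 kcal/mol too high. Between the two sides we have a -7.0 kcal/mol reaction energy. For the way back there is a reverse barrier above the product that comes to 63.0 kcal/mol.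

How do the bonds stand? The optimised saddle point has C7-C1 at 1.66 Å and N5-C2 at 1.97 Å and C7-N5 at 1.53 Å at the transition state. On the new carbon-carbon bond: the forecast of 1.62 Å for C7-C1 was 0.04 Å too short, which counts as a hit. As for the bond that breaks, the forecast of 2.00 Å for C7-N5 was 0.47 Å too long. In shares of bond order, C7-C1 has made 80% of its change in bond order, N5-C2 has made 43% of its change in bond order, and C7-N5 has made 26% of its change in bond order. On average the three forming and breaking bonds stand at 50% of their change in bond order.

In short: a barrier of 55.9 kcal/mol above the separate reactants at B3LYP-D3/TZVP; a central transition state.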